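One drawing, no numbers: `[CH2:6]=[N+:7]=[N-:1].C[C:9]#[C:3]c1ccccc1F>>C[C:9]1=[C:3](c2ccccc2F)[N:1]=[N:7][CH2:6]1`. The forecaster thought of the diazo compound as a dipole that would close onto the alkyne through both its ends.

The step drawn here, read from left to right, is a 1,3-dipolar cycloaddition of a diazo compound to an alkyne.

Partner A is `[CH2:6]=[N+:7]=[N-:1]`, which bears N1, C6 and N7, and partner B is `C[C:9]#[C:3]c1ccccc1F`, which bears C3 and C9.

I fix the atoms before anything else. C6 is the methylene end and carries two hydrogens, which it keeps in the product. N7 is the middle nitrogen and N1 is the terminal nitrogen. C9 carries the methyl group. C3 carries the aryl ring, and that ring has its fluorine next to the point of attachment. Two bonds form, C6-C9 and N1-C3. A ring of five atoms closes. C6-N7 drops to a single bond. C9-C3 is drawn triple on the left and double on the right. That much I can read straight off the drawing, and I commit to it.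

Now the forecast, one link at a time. The forecaster judged C6 to be the electron-rich end of the dipole. The forecaster reasoned that C9, with only a methyl group, would offer the most available empty orbital. It reasoned that the aryl ring on C3 would conjugate with the triple bond and make C3 the natural partner for N1. So C6-C9 should be the shorter of the two new bonds at the transition state, and N1-C3 should be the longer.

The forecaster pictured a triple bond still only slightly bent and a dipole that would be hardly distorted. It concluded that both new bonds would be long compared with their final values. The transition state should therefore stand early on the path.

The height of the climb comes next in the forecast. The forecaster argued that a diazo compound and a simple alkyne would meet easily in electronic energy. It reasoned that bringing two molecules together would add an entropic cost. It thought that the methyl group and the aryl ring would add a further cost at both forming bonds. The aryl ring should give some help back through conjugation.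

I leave the forecast there and turn to the calculation. The path runs in one stage.

I take the carbon-carbon bond now. The calculation has C6-C9 measuring 2.18 Å at the transition state. The forecast of 2.22 Å for C6-C9 proved 0.04 Å too long, which counts as a hit.

Next is the carbon-nitrogen bond. The optimised structure has N1-C3 measuring 2.45 Å. The forecast of 2.50 Å for N1-C3 proved 0.05 Å too long, which counts as a hit.

I need a scale for those distances, so I go to the closed ring. The ring shows C6-C9 measuring 1.49 Å at the product end of the path and N1-C3 measuring 1.44 Å.

Distances alone give me no position on the path, so I switch to bond orders. By bond order is meant the Wiberg bond order in the IAO basis, by charge the IAO charge, at B3LYP-D3(BJ)/def2-SVP. The two new bonds show a C6-C9 bond order of 0.34 at the transition state and an N1-C3 bond order of 0.20. The bonds already drawn on the left show a C6-N7 bond order of 1.30, a C9-C3 bond order of 2.44 and an N7-N1 bond order of 2.32.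

How far have the new bonds come? C6-C9 has covered 33% of the way to its product bond order, and N1-C3 has covered 19% of the way to its product bond order. The two forming bonds have made 26% of their change in bond order on average. The blind forecast that the transition state would be early holds: this is an early transition state.

Charge is my next stop. Partner A has given up 0.12 e of charge at the transition state, and partner B has taken up 0.12 e of charge at the transition state.

Then the frontier orbitals, one partner at a time. Partner A has the HOMO of partner A at -6.1 eV at B3LYP-D3(BJ)/def2-SVP and the LUMO of partner A at -1.4 eV at B3LYP-D3(BJ)/def2-SVP. Partner B has the HOMO of partner B at -6.3 eV at B3LYP-D3(BJ)/def2-SVP and the LUMO of partner B at -1.1 eV at B3LYP-D3(BJ)/def2-SVP. The gap from the HOMO of partner A to the LUMO of partner B at B3LYP-D3(BJ)/def2-SVP, 5.1 eV, and the gap from the HOMO of partner B to the LUMO of partner A at B3LYP-D3(BJ)/def2-SVP, 4.9 eV, are about the same.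

That leaves the energy, and I want it in one fixed convention. Unless something else is named, barriers are counted from the separated molecules and given in free energy (harmonic, 1 atm), in the gas phase, at ωB97M-V/def2-TZVP//B3LYP-D3(BJ)/def2-SVP. The whole step comes with a -37.5 kcal/mol reaction energy in free energy (harmonic, 1 atm) between the separate, relaxed molecules of the two sides at ωB97M-V/def2-TZVP//B3LYP-D3(BJ)/def2-SVP in the gas phase.

What does a surrounding continuum do to the climb? At B3LYP-D3(BJ)/def2-SVP, in electronic energy, the SMD (solvation model based on density) continuum model of acetonitrile in place of the gas phase moves the barrier, counted from the separated molecules, by 0.4 kcal/mol: the two values count as about the same. At B3LYP-D3(BJ)/def2-SVP, in electronic energy, the SMD (solvation model based on density) continuum model of toluene in place of the gas phase moves the barrier, counted from the separated molecules, by 0.1 kcal/mol: the two values count as about the same.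

Now the free-energy climb, level by level. Keeping the structures of the saddle point and of the minima on both sides as B3LYP-D3(BJ)/def2-SVP gave them, the barrier in free energy (harmonic, 1 atm) above the separated molecules in the gas phase is 28.0 kcal/mol at B3LYP-D3(BJ)/def2-SVP, 26.3 kcal/mol at B3LYP-D3(BJ)/6-31G(d), 29.7 kcal/mol at M06-2X/6-31G(d), 32.9 kcal/mol at M06-2X/def2-TZVP and 31.5 kcal/mol at ωB97M-V/def2-TZVP. The blind forecast of 27.0 kcal/mol for the barrier in free energy (harmonic, 1 atm) above the separated molecules at ωB97M-V/def2-TZVP//B3LYP-D3(BJ)/def2-SVP in the gas phase proved 4.5 kcal/mol too low.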